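Student: Which bonds change when this open-chain ketone closes up, and what stands at each end of the step?

Tutor: Take the step as drawn: `N#Cc1ccc([C:7](/[CH:6]=[CH:4]\[CH:3]=[CH2:8])=[O:1])cc1>>N#Cc1ccc([C:7]2=[CH:6][CH:4]=[CH:3][CH2:8][O:1]2)cc1`. As drawn, from left to right, this step is a 6 pi electrocyclic ring closure.

Begin with the groups at the reacting atoms. The reactant is an open chain with a ketone at one end: C7 carries the oxygen O1 and a benzene ring, and that ring has a cyano group para to the ketone. At the other end stands C8, a terminal methylene with two hydrogens. Between these two ends stand C6, C4 and C3, each with one hydrogen. The reactant has three double bonds, C7-O1, C6-C4 and C3-C8, with single bonds between them, and C6-C4 is drawn cis.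

The product is a six-membered ring of five carbons and one oxygen, with the cyano-bearing benzene ring on one of those carbons.

One bond is new: C8-O1 forms, and it joins the methylene end of the chain to the ketone oxygen. No pair of atoms loses its bond altogether. The remaining changes are changes of order. C7-O1 drops to a single bond, C6-C7 rises to a double bond, C4-C6 drops to a single bond, C3-C4 rises to a double bond, and C8-C3 drops to a single bond.

Throughout this class one molecule becomes another; both reaction energies are differences between the reactant and the product, each at its lowest located minimum, product side less reactant side; a single level serves throughout, B3LYP-D3(BJ)/def2-SVP in the gas phase, for geometries and harmonic frequencies too; each species counts as an ideal gas at 1 atm, 298.15 K. The correction of this step is +3.0 kcal/mol: its reaction energy is -1.9 kcal/mol in electronic energy and 1.1 kcal/mol in free energy. This correction is made of +0.7 kcal/mol in zero-point energy and thermal enthalpy and +2.3 kcal/mol in the entropy term. Leaving the class aside and counting all 14,077 computed steps in which one molecule becomes another, none larger than 26 non-hydrogen atoms, the corrections centre on a median of 0.0 kcal/mol, with four in five between -1.7 kcal/mol and +2.8 kcal/mol; without a class to go by, the estimate is the electronic reaction energy itself, give or take 2.8 kcal/mol. For the 178 steps counted in this class alone the correction has a median of +3.2 kcal/mol and spans +2.7 kcal/mol to +3.6 kcal/mol in four cases of five; the step told here stands inside that range. For a further step of the class: add 3.2 kcal/mol to its electronic reaction energy to obtain the one in free energy; margin 0.5 kcal/mol, that range's farthest reach from its median; it is the correction's spread that the margin measures: how accurate the reaction energy is at this level is another matter. This step by the coarser rule: -1.9 kcal/mol unchanged, against 1.1 kcal/mol from the calculation, a gap of 3.0 kcal/mol, outside that rule's margin of 2.8 kcal/mol. The class's rule, worked likewise: -1.9 kcal/mol plus 3.2 kcal/mol gives 1.3 kcal/mol, 0.2 kcal/mol from the computed 1.1 kcal/mol, inside the class's margin of 0.5 kcal/mol; on this step the class's rule is the closer of the two.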